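Start with what sits on and next to the reacting atoms, as drawn: `C[C@:3]1([C@H:4](C)[O:5]N)C[O:6]1>>C[C@:3]1([O:5]N)C[O:6][C@@H:4]1C`. In this step two carbon-oxygen bonds form and two carbon-oxygen bonds break; the steps of its class, steps that start from one molecule, taken from two public data sets and computed anew, all share this pattern of bonds between the same elements. The sorting looks at the changing bonds and at which of them share an atom, at nothing beyond in the molecule; the members hold up to 9 non-hydrogen atoms.

The reactant is an epoxide: C3, O6 and a methylene carbon make up a three-membered ring. C3 is the substituted ring carbon; beyond its two ring bonds it bears a methyl group and C4, the carbon next to the ring. C4 carries one hydrogen, a methyl group and O5. O5 belongs to an aminooxy group: it links C4 to an amino nitrogen. On the breaking side, C3-O6 breaks and opens the epoxide, and C4-O5 breaks and takes the aminooxy group off C4. On the forming side, C3-O5 forms and C4-O6 forms, so O5 and O6 trade carbons. The product is an oxetane: its new four-membered ring holds C3, C4, O6 and the methylene carbon, C3 now bears the aminooxy group, and C4 now bears O6 in place of O5. At the saddle point C3, O5, C4 and O6 form a ring of four atoms.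

The two barriers are taken from the minimum at the reactant end of the path; one level serves throughout, B3LYP-D3(BJ)/def2-SVP in the gas phase, for geometries and harmonic frequencies too; in this class one molecule passes through the saddle point. A barrier with zero-point energy is the electronic barrier plus the change in the energy that vibrations retain at absolute zero. The electronic barrier of this step, 70.6 kcal/mol, becomes 67.7 kcal/mol with zero-point energy: the correction amounts to -2.9 kcal/mol. -3.4 kcal/mol is the median correction over 127 of the class's steps, and -4.2 kcal/mol to -2.8 kcal/mol holds four in five of them; the step told here lies inside that range. With only the electronic barrier of a further step in hand: take off 3.4 kcal/mol, keep 0.8 kcal/mol as margin; at least four of five counted steps lay inside. The rule's answer for this step is 67.2 kcal/mol, the calculated barrier 67.7 kcal/mol; they part by 0.5 kcal/mol: inside the margin.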